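Start with what the drawings show, and take nothing else on trust. In `C[C:2]#[N+:9][O-:4]` the carbon C2 bears a methyl group and is triply bonded to N9, which carries a formal positive charge; O4, at the end, carries the negative one. In `C/[CH:6]=[CH:5]/C=O` the double bond C5-C6 has a methyl group on C6 and an aldehyde group on C5. The product `C[C:2]1=[N:9][O:4][C@H:6](C)[C@H:5]1C=O` holds a ring of five atoms as drawn. To reach it, C2-C5 forms and O4-C6 forms. C2-N9 drops to a double bond, and C5-C6 drops to a single bond. At the saddle point the reacting atoms form a ring of five atoms, and the aldehyde's carbonyl group is s-trans to the reacting double bond C5-C6.

So much for the drawings. How high is the barrier? Before any figure can mean something, a sceptic has to know what kind of figure it is. Here is the convention: the level is B3LYP-D3(BJ)/def2-SVP in the gas phase and the energies are given in electronic energy, unless something else is named; a barrier is counted from the separated molecules. The geometries of the saddle point and of the minima on both sides were optimised at that level; every other level is a single point on them.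

With that settled, the cycloaddition has a barrier in electronic energy above the separated molecules at B3LYP-D3(BJ)/def2-SVP in the gas phase that comes to 5.9 kcal/mol. And where does the product lie? The same treatment yields a reaction energy of -37.3 kcal/mol in electronic energy between the separate, relaxed molecules of the two sides at B3LYP-D3(BJ)/def2-SVP in the gas phase.

How much of this belongs to the molecule and how much to the chosen level? Take the closest relative by name. It returns a barrier in electronic energy above the separated molecules at B3LYP/def2-SVP//B3LYP-D3(BJ)/def2-SVP in the gas phase that comes to 13.0 kcal/mol. For the difference, set against B3LYP-D3(BJ)/def2-SVP, B3LYP/def2-SVP//B3LYP-D3(BJ)/def2-SVP raises the barrier, counted from the separated molecules, by 7.1 kcal/mol, both in electronic energy in the gas phase. Across the whole step it finds a reaction energy of -30.9 kcal/mol in electronic energy between the separate, relaxed molecules of the two sides at B3LYP/def2-SVP//B3LYP-D3(BJ)/def2-SVP in the gas phase.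

What does the remaining level say of the same geometries? The outcome is a barrier in electronic energy above the separated molecules at ωB97X-D/def2-SVP//B3LYP-D3(BJ)/def2-SVP in the gas phase that comes to 9.5 kcal/mol. The step as a whole comes with a reaction energy of -43.7 kcal/mol in electronic energy between the separate, relaxed molecules of the two sides at ωB97X-D/def2-SVP//B3LYP-D3(BJ)/def2-SVP in the gas phase. As for the barrier's difference, set against B3LYP-D3(BJ)/def2-SVP, ωB97X-D/def2-SVP//B3LYP-D3(BJ)/def2-SVP raises the barrier, counted from the separated molecules, by 3.6 kcal/mol, both in electronic energy in the gas phase.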